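`CC(=O)c1ccc([C:9]2=[C:5](Cl)[C:7](=[O:6])[C:4](=[O:1])[O:2]2)cc1>>CC(=O)c1ccc([C:9]([C:5](Cl)=[C:7]=[O:6])=[O:2])cc1.[C-:4]#[O+:1]`

`CC(C)[C:9]1=[C:5](Cl)[C:7](=[O:6])[C:4](=[O:1])[O:2]1>>CC(C)[C:9]([C:5](Cl)=[C:7]=[O:6])=[O:2].[C-:4]#[O+:1]`

As drawn, from left to right, either reaction is a loss of carbon monoxide from a furan-2,3-dione to an alpha-oxoketene.

The two structures differ in one place, the group on C9: the 4-acetylphenyl member carries a 4-acetylphenyl group there, the isopropyl member an isopropyl group. In the 4-acetylphenyl member a benzene ring is bonded to C9 through the ring carbon para to the acetyl group; in the isopropyl member the central carbon of the group is bonded to C9. Each reactant contains a five-membered ring of four carbons and one oxygen. Round this ring, O2 is bonded to C9, C9 is double-bonded to C5, C5 bears a chlorine atom and is bonded to C7, C7 is a carbonyl carbon with O6, and C4, a carbonyl carbon with O1, links C7 to O2. In both reactions two bonds break, O2-C4 and C4-C7, and C4 departs with O1 as carbon monoxide. No new bond joins two atoms that were apart. In the remaining chain, O2-C9 rises to a double bond, C5-C9 drops to a single bond, and C7-C5 rises to a double bond; in the departing carbon monoxide, C4-O1 rises to a triple bond. The varied group stands on C9, an atom of both O2-C9 and C5-C9, and C9 is next to O2, one end of the breaking bond O2-C4. The products are carbon monoxide and an alpha-oxoketene, in which C9 is a ketone carbon carrying the varied group and C5, with its chlorine atom, forms the ketene unit with C7 and O6.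

Which barrier is the lower is said only for gaps over 1.0 kcal/mol; the zero of both barriers is the reactant at its lowest located minimum; the barriers are told in electronic energy, all of them at B3LYP-D3(BJ)/def2-SVP; both media are asked on one set of geometries, optimised in the gas phase.

For the 4-acetylphenyl member the barrier in the gas phase is 35.0 kcal/mol, for the isopropyl member it is 30.7 kcal/mol; the gap is 4.3 kcal/mol, and the lower barrier is the isopropyl member's.

The 4-acetylphenyl member's barrier stands at 36.5 kcal/mol and the isopropyl member's at 32.6 kcal/mol in a conductor-like polarizable continuum model of toluene; the gap is 3.9 kcal/mol, and the lower barrier is the isopropyl member's.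

The 4-acetylphenyl member's barrier moves by +1.5 kcal/mol from the gas phase to the conductor-like model of toluene, the isopropyl member's by +1.9 kcal/mol; the gap, the isopropyl member's barrier less the 4-acetylphenyl member's, goes from -4.3 kcal/mol to -3.9 kcal/mol: a move of 0.4 kcal/mol.

Among 345 counted pairs that 238 reactions of the class form, 1.6 kcal/mol is the median size of a barrier's move and 0.2 kcal/mol that of a gap's; eight of ten gaps move by 0.5 kcal/mol or less; among the 196 pairs with a called gap in the gas phase the order is the same in the conductor-like model of toluene for 185, the other way round for none and too close to call for 11; this pair is among those counted.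

With a further pair of the class in view, the gap in the conductor-like model of toluene is usually found within 0.5 kcal/mol of the gap in the gas phase; the barriers themselves move at least twice as far: 1.6 kcal/mol in the median against 0.2 kcal/mol; the 0.5 kcal/mol comes from the spread of the gaps' moves and holds nothing of the error of the continuum model.

Worked on this pair: a move of 0.4 kcal/mol, within the 0.5 kcal/mol that eight of ten keep; the order of the two holds, with the isopropyl member the lower in the gas phase as in the conductor-like model of toluene.

How often such an estimate holds was counted on some computed cases of the class; for further cases it may hold less often.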